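`Cl/[CH:4]=[CH:1]/[CH:9]=[CH2:8].N#C[C:6]#[CH:5]>>N#C[C:6]1=[CH:5][C@H:4](Cl)[CH:1]=[CH:9][CH2:8]1`

`C[Si](C)(C)/[CH:4]=[CH:1]/[CH:9]=[CH2:8].N#C[C:6]#[CH:5]>>C[Si](C)(C)[C@H:4]1[CH:1]=[CH:9][CH2:8][C:6](C#N)=[CH:5]1`

As drawn, from left to right, either reaction is a Diels-Alder reaction with an alkyne as the dienophile.

One change separates the two drawings: C4 carries a chlorine atom in the chloro member and a trimethylsilyl group, attached through silicon, in the trimethylsilyl member. Everything else is shared, and what comes next goes for both. The diene is a chain of four carbons in the order C8, C9, C1, C4, with C8-C9 and C1-C4 drawn double and C9-C1 drawn single. C8 is a plain methylene end; C4 is the other end of the chain. The alkyne is cyanoacetylene: C6 and C5 share the triple bond, C6 carries the cyano group and C5 carries a hydrogen. Two bonds form, C8-C6 and C4-C5, and none breaks outright. The varied group therefore stands directly on an atom that gains a bond. C8-C9 drops to a single bond, C1-C4 drops to a single bond, C9-C1 rises to a double bond, and C6-C5 ends up double. Each product is a ring of six carbons, with the cyano group on C6, C8 as the ring methylene, and the varied group on C4, now a stereocentre.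

The numbers compared are electronic energies in the gas phase; no structure is optimised anew for either level: the geometries are those of B3LYP-D3(BJ)/def2-SVP; at 1.0 kcal/mol or less a gap counts as too close to call; either member's barrier starts from the separated molecules.

At B3LYP/def2-SVP the barrier is 21.6 kcal/mol for the chloro member and 22.9 kcal/mol for the trimethylsilyl member: the chloro member has the lower barrier, by 1.3 kcal/mol.

For the chloro member the barrier at B3LYP-D3(BJ)/def2-SVP is 13.9 kcal/mol, for the trimethylsilyl member it is 13.6 kcal/mol: 0.3 kcal/mol apart, and so too close to call.

Between B3LYP/def2-SVP and B3LYP-D3(BJ)/def2-SVP the two barriers move by -7.7 kcal/mol (the chloro member) and -9.3 kcal/mol (the trimethylsilyl member): the gap (the trimethylsilyl member's barrier less the chloro member's) goes from +1.3 kcal/mol to -0.3 kcal/mol and so moves by 1.6 kcal/mol.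

Taking the counted pairs of the class together, 215 pairs of 239 reactions, the same change of level moves a barrier by 8.9 kcal/mol in the median and a pair's gap by 0.4 kcal/mol, sizes without sign; eight of ten gaps move by 1.2 kcal/mol or less; where the gap is called at B3LYP/def2-SVP, in 133 pairs, the order holds at B3LYP-D3(BJ)/def2-SVP in 114, turns in none and is too close to call in 19; this pair is one of those counted.

Should a further pair of this class come up, the gap at B3LYP/def2-SVP carries over to B3LYP-D3(BJ)/def2-SVP as it is, within 1.2 kcal/mol in eight cases of ten; a barrier by itself moves by 8.9 kcal/mol in the median, at least twice as far as a gap (0.4 kcal/mol); what is counted is what the change of level does to a pair's gap, not the error of either level.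

This pair's gap moves by 1.6 kcal/mol, beyond the allowance of 1.2 kcal/mol; the order of the two is called at B3LYP/def2-SVP and too close to call at B3LYP-D3(BJ)/def2-SVP.

How often such an estimate holds was counted on some computed cases of the class; for further cases it may hold less often.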